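`C[B:7](c1cccc(F)c1)[CH2:5][C:4]#[N:3]`

B7-N3 has to form and B7-C5 has to break, as the drawn reaction shows: `C[B:7](c1cccc(F)c1)[CH2:5][C:4]#[N:3]>>C[B:7](c1cccc(F)c1)[N:3]=[C:4]=[CH2:5]`. As drawn, from left to right, this step is a 1,3 shift of boron from carbon to nitrogen in alpha-boryl nitriles.

Read the two ends atom by atom. In the reactant, boron B7 carries a methyl group, a fluorinated phenyl ring and the methylene carbon C5. C5 is bonded to C4, the carbon of the cyano group, and N3 is the terminal atom of that group, joined to C4 by a triple bond. In the product, B7 carries the same methyl group and the same ring, and its third neighbour is N3. The fluorine stands meta to boron on the ring at both ends. C5 carries two hydrogens at both ends, and in the product it is a methylene end. Along the chain, as drawn, C5-C4 rises to a double bond, and C4-N3 drops from a triple to a double bond, so N3, C4 and C5 form a chain of two double bonds.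

Now the path, from the reactant end to the product end. Unless something else is named, barriers are counted from the minimum at the reactant end of the path and given in electronic energy, in the gas phase, at B3LYP-D3(BJ)/def2-SVP. The bond orders are of Wiberg's kind, in the IAO basis. Boron has two atoms to look at here, C5 and N3. How far does B7 stand from each of them on the climb, and what energy does such a point carry? Once 26% of the stretch of the path in which the bonds change lies behind, the electronic energy at B3LYP-D3(BJ)/def2-SVP in the gas phase has come to 18.9 kcal/mol above the minimum at the reactant end of the path; B7-N3 measures 2.16 Å (bond order 0.24), B7-C5 measures 1.66 Å (0.80).

The next thing to locate is the saddle point between the two ends. Where does the transition state lie? The transition state is reached at 47% of the stretch of the path in which the bonds change.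

How high is that saddle point? The calculation gives a 26.9 kcal/mol barrier at B3LYP-D3(BJ)/def2-SVP in the gas phase, in electronic energy, above the minimum at the reactant end of the path. Beside it stands a 26.2 kcal/mol barrier at ωB97M-V/def2-TZVP//B3LYP-D3(BJ)/def2-SVP in the gas phase, in electronic energy, above the minimum at the reactant end of the path.

B7-N3 and B7-C5 are the two bonds to judge the saddle point by. Is this transition state early or late? Early or late is judged here by the bond orders: on average the two forming and breaking bonds have come 53% of their way at the transition state (early under 40%, late over 60%), which makes it central; the place on the way, in per cent of the stretch, is a second measure.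

Past the saddle point, the atoms to watch are again B7, N3 and C5. What distances and bond orders do B7-N3 and B7-C5 show on the descent, and what energy goes with them? Once 74% of the stretch of the path in which the bonds change lies behind, the electronic energy at B3LYP-D3(BJ)/def2-SVP in the gas phase has come to 18.9 kcal/mol above the minimum at the reactant end of the path; B7-N3 measures 1.53 Å (bond order 0.87), B7-C5 measures 2.70 Å (0.12). At 74% of that stretch the path is not yet at its end: the energy there lies 26.8 kcal/mol above the minimum at the product end of the path. The step has a reaction energy of -7.9 kcal/mol at B3LYP-D3(BJ)/def2-SVP in the gas phase, in electronic energy, between the minima at the two ends of the path.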